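Reading `CC(=O)[CH:1]=[N+:3]=[N-:7].C/[CH:2]=[N:8]/C>>CC(=O)[C@H:1]1[N:3]=[N:7][N:8](C)[C@H:2]1C`, the two bonds to make are C1-C2 and N7-N8. As drawn, from left to right, this step is a 1,3-dipolar cycloaddition of a diazo compound to an imine. On the left stand two small molecules. The diazo compound is a ketone with a methyl group on one side of the carbonyl and C1 on the other. C1 carries one hydrogen and is double-bonded to N3, and N3 is double-bonded to the terminal N7. N3 bears the formal plus charge and N7 the formal minus charge. The imine has C2 double-bonded to N8, with a methyl group and one hydrogen on C2 and a methyl group on N8; the two methyl groups are drawn on opposite sides of that double bond. On the right stands one neutral molecule, built on a five-membered ring of C1, N3, N7, N8 and C2. C1-N3 drops to a single bond. C2-N8 drops to a single bond. No atom leaves its partner. N3 and N7 are joined by a double bond in the ring. C1 and C2 are both drawn as stereocentres, each with one hydrogen, C1 bearing the acetyl group and C2 the methyl group. Each reaction energy is taken between the separate, relaxed molecules of the two sides; one set of geometries, optimised at B3LYP-D3(BJ)/def2-SVP, serves both levels; the energies are electronic, in the gas phase. For this step the calculation gives a reaction energy of -17.9 kcal/mol at B3LYP-D3(BJ)/def2-SVP and of -20.7 kcal/mol at ωB97M-V/def2-TZVP: a shift of -2.8 kcal/mol. Among the 68 steps counted for this class, the shift has a median of -2.1 kcal/mol, eight of ten from -3.3 kcal/mol to -1.1 kcal/mol; among those counted, this step lies inside that span. On a further step of the class, take 2.1 kcal/mol off its reaction energy at B3LYP-D3(BJ)/def2-SVP to estimate the one at ωB97M-V/def2-TZVP, usually to within 1.2 kcal/mol, that span's farthest reach from its median; the margin is on the shift between the two levels alone, not on how accurate either level is. This step by the rule: -17.9 kcal/mol less 2.1 kcal/mol comes to -20.0 kcal/mol, where ωB97M-V/def2-TZVP gives -20.7 kcal/mol; the difference, 0.7 kcal/mol, is inside the margin.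

How often such an estimate holds was counted on some computed cases of the class; for further cases it may hold less often.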